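The bonds to be made and broken in `CC(=O)OC[CH2:7][c:8]1[n:4][o:9][c:5](=O)[o:6]1>>CC(=O)OC[CH2:7][N:4]=[C:8]=[O:6].O=[C:5]=[O:9]` are four: C7-N4 forms, and C7-C8, N4-O9 and C5-O6 break. The reactant is a five-membered ring of one nitrogen, two oxygens and two carbons, with a side chain on one ring carbon and a carbonyl oxygen outside the ring on the other. Inside the ring, N4 is bonded to C8 and O9, and O6 is bonded to C8 and C5. C5 is the carbon with the carbonyl oxygen. C8 is the carbon with the side chain, which is attached through the methylene C7. Next to C7 stands a second methylene group, and that one bears the oxygen of an acetate ester. In the isocyanate that results, C7 is bonded to N4, which now bears a double bond to C8, and C8-O6 rises to a double bond, leaving C8 with two double bonds and no other neighbour. C5 and O9 depart with the carbonyl oxygen as carbon dioxide, in which O9-C5 rises to a double bond.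

This reaction's class has a card (the numbers of one class's reactions, counted together), which rests on 49 reactions of our own computing; each is, as drawn, a loss of carbon dioxide from a dioxazolone to an isocyanate (the Lossen type); these reactions all start from a 1,4,2-dioxazol-5-one whose position 3 is bound to a CH2 group. Measured from the minimum at the reactant end of the path, every barrier here is an electronic energy at ωB97M-V/def2-TZVP//B3LYP-D3(BJ)/def2-SVP in the gas phase. From 41.4 kcal/mol to 42.7 kcal/mol run the middle eight tenths of the card's barriers; the median of all is 41.9 kcal/mol. As an estimate for a member left out, the median of the others has a mean absolute error of 0.4 kcal/mol; for 100% of the members it lies within two kcal/mol. The estimate for this reaction is 41.9 kcal/mol: the median of the members beside it. For this reaction the calculation gives a barrier of 42.7 kcal/mol. Of the card's barriers eight in ten fill a range, and this one lies at its upper edge, within 0.1 kcal/mol of that end. At 0.8 kcal/mol too low, the estimate's miss is larger than the card's mean error of 0.4 kcal/mol. At the saddle point, for C7-N4 the card's middle eight tenths run from 2.20 Å to 2.24 Å, the card's estimate is 2.21 Å, the calculated length 2.20 Å; for C7-C8 the card's middle eight tenths run from 1.56 Å to 1.58 Å, the card's estimate is 1.57 Å, the calculated length 1.57 Å; for N4-O9 the card's middle eight tenths run from 1.91 Å to 1.94 Å, the card's estimate is 1.93 Å, the calculated length 1.93 Å; for C5-O6 the card's middle eight tenths run from 2.15 Å to 2.24 Å, the card's estimate is 2.19 Å, the calculated length 2.21 Å.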